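`C/[CH:1]=[CH:9]/[CH2:2][N+:7](C)(C)[O-:4]`

Two methyl groups sit on N7 and one methyl group sits on C1 in the reaction as drawn: `C/[CH:1]=[CH:9]/[CH2:2][N+:7](C)(C)[O-:4]>>C[C@@H:1]([CH:9]=[CH2:2])[O:4][N:7](C)C`. The step drawn here, read from left to right, is a [2,3]-Meisenheimer rearrangement of an allylic amine oxide. The reactant, `C/[CH:1]=[CH:9]/[CH2:2][N+:7](C)(C)[O-:4]`, is neutral overall and carries two formal charges on neighbouring atoms: a positive one on N7 and a negative one on O4. N7 has four substituents: O4, the two methyl groups and the methylene carbon C2. From C2 the chain continues to C9 and then to C1. These last two carbons share the double bond, which is drawn trans, and each of them bears one hydrogen. C2 bears two hydrogens and has no substituent beyond N7 and C9. Read along the open chain, the five atoms O4, N7, C2, C9 and C1 place the oxygen at one end and the methyl-bearing alkene carbon at the other.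

One bond forms and one breaks. C1-O4 forms, joining the two ends of that chain. C2-N7 breaks, detaching the nitrogen from the methylene carbon. In the same step, C1-C9 drops to a single bond and C9-C2 rises to a double bond. The nitrogen-oxygen bond stands on both sides of the drawing. In the product, `[CH2:2]=[CH:9][C@H:1](C)[O:4][N:7](C)C`, C1 is a stereocentre bearing O4, its methyl group, one hydrogen and a vinyl group made up of C9 and C2. C2 is now a terminal methylene end, and N7 bears O4 and the two methyl groups, with no formal charge on either N7 or O4.

Counted from the reactant at its lowest located minimum; in this class one molecule passes through the saddle point; all at B3LYP-D3(BJ)/def2-SVP in the gas phase, the geometries and harmonic frequencies too. The energy that vibrations keep at absolute zero, the zero-point energy, differs between starting point and saddle point: that difference is added. This reaction's barrier: 10.3 kcal/mol in electronic energy, 8.9 kcal/mol with zero-point energy; the correction is -1.4 kcal/mol. 33 reactions counted for the class: a median correction of -1.5 kcal/mol, four in five between -1.7 kcal/mol and -0.9 kcal/mol. A margin of 0.6 kcal/mol around the electronic barrier less 1.5 kcal/mol took in at least four in five of these reactions: keep it for a further reaction. 10.3 kcal/mol less 1.5 kcal/mol leaves 8.8 kcal/mol; computed: 8.9 kcal/mol; the gap, 0.1 kcal/mol, lies inside the margin. B3LYP-D3(BJ)/def2-SVP puts this step's electronic barrier too low: on the same geometries ωB97M-V/def2-TZVP gives 21.0 kcal/mol.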